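How high is the barrier to turning the amide in this molecule? Start with the drawing: `C1[CH2:2][N:1]([CH2:7][C@H]1Sc1ncnc2c1nc(n2C)-c1c(C)n(nc1)CC)[C:6]([CH:3]1[CH2:4]COCC1)=[O:5]`. The carbonyl carbon C6 is bonded to the ring nitrogen N1 of a five-membered ring and to C3 of a six-membered ring containing an oxygen atom, and C6-N1 is the moving part. No bond forms or breaks: this is a turn about the carbon-nitrogen bond of a tertiary amide. On the nitrogen side, the atoms to follow are the ring carbons C2 and C7, and C7 is bonded to the ring carbon that carries sulfur. A neural network potential named OrbMol v2 provided energies and structures.

A forecaster saw the structures, the kind of step and a remark on the starting form, and no number. The forecaster reasoned that the nitrogen lone pair donated into the carbonyl, that turning the bond broke this donation, and that the saddle point should carry a pyramidal nitrogen with its lone pair roughly perpendicular to the carbonyl π system. A nitrogen in a five-membered ring seemed a good donor that held its two carbons pinned back, which pushed the estimate somewhat above an open dimethyl amide, while the branched carbon C3 crowded the planar start and twisting relieved some of that strain. With the molecule alone in the gas phase and nothing to stabilise its polar planar form, a moderate barrier seemed likely. The two rotamers differed only in which methylene, C7 or C2, sat beside O5 and which beside the acyl branch, and the substituent lay one atom further out, so the gap looked small. The end form put C7, the more encumbered methylene, against the C3 side, and the forecaster took it to be slightly less stable. With the donation lost, the axis was judged to stretch toward a single bond between a carbonyl carbon and an amine nitrogen.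

The measure is gas-phase electronic energy, from the first minimum. The molecule crosses a saddle point 12.4 kcal/mol above the start. The path was traced from a single initial conformer. The second minimum sits 4.1 kcal/mol below the first. From there the molecule faces a return barrier of 16.5 kcal/mol. On the barrier the forecaster offered 16.5 kcal/mol, which is 4.1 kcal/mol too high. On end minus start the forecaster offered 0.3 kcal/mol, which is 4.4 kcal/mol too high.

Now read the turn atom by atom, beginning with the ring carbons. C7 and C2 trade places: C7 is on the side of O5 in the first minimum, C2 in the second minimum. The torsion angle O5-C6-N1-C2 runs from about 180° in the first minimum to 61° at the transition state and to about 0° in the second minimum. The torsion O5-C6-N1-C7 reads -56° at the saddle point, against about 0° in the first minimum and about -175° in the second minimum. At the transition state C7 and C2 straddle the carbonyl plane and lean toward O5. Then look at the bond that turns and the atom at its end. In the first minimum C6-N1 is 1.36 Å, at the transition state 1.44 Å, in the second minimum 1.36 Å. The forecast of 1.45 Å for the axis at the transition state proved 0.01 Å too long. The sum of the three bond angles at N1 goes from 360° in the first minimum to about 330° at the transition state and to 360° in the second minimum. The carbonyl and its acyl neighbour complete the picture. In the first minimum C6-O5 is 1.22 Å, at the saddle point 1.20 Å, in the second minimum 1.22 Å. At the saddle point C6-C3 measures 1.51 Å; it is 1.52 Å in the first minimum and 1.52 Å in the second minimum. A turn about C6-C3 comes with the motion. In the first minimum the torsion N1-C6-C3-C4 is about 75°, at the saddle point -176°, in the second minimum about -160°. OrbMol v2 was trained to match ωB97M-V with def2-TZVPD. One further boundary of this path belongs beside these figures. Just one of the two paths over the top was calculated.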